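Across `[CH3:5][OH:8].COc1ccc([C@@H](C)[CH:3]=[O:7])cc1>>[CH2:5]=[O:8].COc1ccc([C@@H](C)[CH2:3][OH:7])cc1` two bonds have to be made, H5-C3 and H8-O7, and two have to be broken, H5-C5 and O8-H8. The step drawn here, read from left to right, is an uncatalysed transfer of two hydrogens from an alcohol to a carbonyl group.

The alcohol is methanol, `[CH3:5][OH:8]`. Its carbon C5 carries three hydrogens, H5 among them, and its oxygen O8 carries H8, the one hydrogen on that oxygen. The carbonyl partner is the aldehyde `COc1ccc([C@@H](C)[CH:3]=[O:7])cc1`. Its carbonyl carbon C3 is bonded to one hydrogen, to the carbonyl oxygen O7 and to a stereocentre. That stereocentre carries a methyl group, a hydrogen and a benzene ring of six carbons, and the ring has a methoxy group para to the side chain. The bonds at the stereocentre, in the ring and in the methoxy group stand outside the list of bonds that change, and the stereocentre is drawn in the same configuration on both sides.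

On the methanol side, H5-C5 breaks, O8-H8 breaks, and C5-O8 rises to a double bond. On the aldehyde side, H5-C3 forms, H8-O7 forms, and C3-O7 drops to a single bond. H5 passes from C5 to C3, and H8 passes from O8 to O7. The products are formaldehyde, `[CH2:5]=[O:8]`, with its new double bond between C5 and O8, and the primary alcohol `COc1ccc([C@@H](C)[CH2:3][OH:7])cc1`, in which C3 now bears two hydrogens and O7 bears the former H8.

Geometries from B3LYP-D3(BJ)/def2-SVP; on them electronic energies in the gas phase, barriers from the separated molecules. At B3LYP-D3(BJ)/def2-SVP this step's barrier is 22.0 kcal/mol, at ωB97M-V/def2-TZVP 30.1 kcal/mol: a move by +8.1 kcal/mol. The class's own record, 38 steps computed alike: a median move of +9.0 kcal/mol, eight of ten from +8.6 kcal/mol to +10.0 kcal/mol: this step lies under the lower end of that span. A next step of this class computed alike: its barrier at B3LYP-D3(BJ)/def2-SVP plus the class's median, give or take 1.0 kcal/mol, is what to expect at ωB97M-V/def2-TZVP: it held in eight of ten or more of these steps. For this step too the sum came within the allowance: 31.0 kcal/mol, 0.9 kcal/mol from its barrier at ωB97M-V/def2-TZVP.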